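The bonds to be made and broken stand in the labelled reaction `C[N:2]1[CH:6]=[C:7](C2CCCC2)[C:9](=O)[C:4]1=[O:3]>>C/[N:2]=[CH:6]/[C:7](C1CCCC1)=[C:9]=O.[C-:4]#[O+:3]`. The step drawn here, read from left to right, is a loss of carbon monoxide from a pyrrole-2,3-dione to an imidoylketene. Two bonds break, N2-C4 and C4-C9, and the drawing marks none as forming. The reactant is built on a five-membered ring of N2, C6, C7, C9 and C4, with a double bond between C6 and C7. N2 carries a methyl group, C6 a hydrogen and C7 a cyclopentyl group. C9 and C4 are neighbouring carbonyl carbons: C4 bears O3, and C9 bears an unlabelled oxygen. C4 is bonded to N2, C9 and O3 alone, so breaking its two ring bonds leaves it with O3 as a separate molecule, drawn with a negative charge on C4, a positive charge on O3 and a triple bond between them. The other product is an open chain. In it, N2-C6 rises to a double bond and C7-C6 drops to a single bond. C9-C7 rises to a double bond, and C9 is the central carbon of the ketene unit, double-bonded to C7 and to its oxygen. All barriers rest on electronic energies from B3LYP-D3(BJ)/def2-SVP; nothing was optimised in a solvent model: the gas-phase geometries are kept, and the energy in such a model is computed on them as they are; a barrier is counted from the reactant at its lowest located minimum. In a conductor-like polarizable continuum model of acetonitrile this step's barrier is 51.7 kcal/mol; in the SMD (solvation model based on density) continuum model of acetonitrile it is 53.0 kcal/mol: the change of model shifts the barrier by +1.3 kcal/mol. Among the steps counted for the class, 245 in all, the same change of model shifts the barrier by +1.6 kcal/mol in the median, and by +1.3 kcal/mol to +1.9 kcal/mol in eight of ten; this step belongs to those counted and lies at the lower edge of that span. For a further step that belongs to this class, the barrier in the conductor-like model of acetonitrile plus 1.6 kcal/mol serves as the estimate of the one in the SMD model of acetonitrile; that estimate has a margin of 0.3 kcal/mol (so far does the span reach from its median); the margin speaks of the shift alone and leaves open whether either model is right. For the step at hand, 51.7 kcal/mol plus 1.6 kcal/mol gives 53.3 kcal/mol; the barrier computed in the SMD model of acetonitrile is 53.0 kcal/mol, so that 0.3 kcal/mol lies between the two, inside the margin; the barrier in the conductor-like model of acetonitrile, left as it is, lies 1.3 kcal/mol from the value computed in the SMD model of acetonitrile.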